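`C[C:5]#[N+:1][CH-:2][C:7](F)=[C:3](C)[CH3:9]`

How far has H9 got on its way from C9 to C5 when the step reaches its top?

The step as drawn is `C[C:5]#[N+:1][CH-:2][C:7](F)=[C:3](C)[CH3:9]>>C/[CH:5]=[N:1]/[CH:2]=[C:7](/F)[C:3](C)=[CH2:9]`.

The step drawn here, read from left to right, is a [1,6] shift of hydrogen from a methyl group, cis to the dipole on the far carbon of the vinyl group, to the nitrile carbon of a C-vinyl nitrile ylide, giving a 2-azatriene.

Start on the left and walk along the chain. C5 is the nitrile carbon. It carries a methyl group and is triple-bonded to N1, which bears the formal plus charge. N1 is bonded to C2, a carbon with one hydrogen and the formal minus charge. C2 is bonded to C7, which carries the fluorine, and C7 is double-bonded to C3. C3 holds two methyl groups, and one of them, C9, owns the hydrogen H9 that has to move.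

The drawing asks for one new bond to hydrogen and the loss of one old one: H9-C5 forms and H9-C9 breaks. The chain between them reorganises in the same step. N1-C5 drops from a triple to a double bond, C7-C2 rises to a double bond, C3-C7 drops to a single bond, and C9-C3 rises to a double bond. That leaves several open questions. How long are the two contacts to H9 at the saddle point? How far has each bond come? Does the hydrogen carry charge with it? And how high is the climb?

The path runs between H9-C9 at 1.11 Å at the reactant end of the path and H9-C5 at 1.11 Å at the product end of the path. The optimised transition state has H9-C5 at 1.43 Å and H9-C9 at 1.30 Å at the transition state, along with a single imaginary frequency of 1063i cm-1.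

Bond lengths alone leave the second question open, so bonding comes next. By bond order is meant the Wiberg bond order in the IAO basis, by charge the IAO charge, at B3LYP-D3(BJ)/def2-SVP. The new bond stands at a bond order of 0.39 for H9-C5 at the transition state, and the old one at a bond order of 0.54 for H9-C9. H9-C5 has made 42% of its change in bond order, and H9-C9 has made 43% of its change in bond order. At the transition state, H9-C9 and H9-C5 are about equally far along. The transition state is central, and the path has a single stage.

What has the chain done by then? The saddle point has a bond order of 1.24 for C9-C3 at the transition state, a bond order of 1.29 for C7-C2 and a bond order of 1.46 for C3-C7. N1-C2 is drawn single on both sides, and here it has a bond order of 1.38 for N1-C2.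

Does H9 travel with a charge of its own? The calculation finds 0.13 e on H9 at the reactant end of the path and 0.12 e on H9 at the transition state. And the carbon that receives it? C5 has -0.03 e on C5 at the reactant end of the path and 0.04 e on C5 at the transition state.

Now for the height of this point and the place where the step ends. The level is B3LYP-D3(BJ)/def2-TZVP//B3LYP-D3(BJ)/def2-SVP in the gas phase, the energies are given in electronic energy and a barrier is counted from the reactant at its lowest located minimum, unless something else is named. The climb comes out as a 14.4 kcal/mol barrier at B3LYP-D3(BJ)/def2-TZVP//B3LYP-D3(BJ)/def2-SVP in the gas phase, in electronic energy, above the reactant at its lowest located minimum. The step closes with a -23.6 kcal/mol reaction energy at B3LYP-D3(BJ)/def2-TZVP//B3LYP-D3(BJ)/def2-SVP in the gas phase, in electronic energy, between the reactant and the product, each at its lowest located minimum.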